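The cyanomethyl member: `CO[C:2]#[CH:9].N#CCO[BH:8]OCC#N>>CO/[CH:2]=[CH:9]/[B:8](OCC#N)OCC#N`

The ethyl member: `CO[C:2]#[CH:9].CCO[BH:8]OCC>>CCO[B:8](OCC)/[CH:9]=[CH:2]/OC`

The two reactions drawn here belong to one class: read from left to right, each is a hydroboration of an alkyne by a free monomeric borane, boron and hydrogen adding to one side over four centres.

What stays the same in both: the alkyne, methoxyacetylene, and the set of bonds that change. In the alkyne, C9 is the terminal carbon and keeps its own hydrogen throughout, while C2 carries the methoxy group through its oxygen. The borane has B8 bonded to H8 and to two alkoxy oxygens. Two bonds form, C9-B8 and C2-H8, and B8-H8 breaks. Between C2 and C9 the drawing has a triple bond on the left of the arrow and a double bond on the right.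

Note to self on what differs: only the group on each borane oxygen, cyanomethyl in the cyanomethyl member and ethyl in the ethyl member. The change appears twice per borane, once on each oxygen. Where it sits: further off, with an oxygen between the group and B8, and none of the group's own bonds change. Each product is an alkenyl boronic ester, its boron keeping both alkoxy groups, with the methoxy group and boron trans across the double bond.

The barriers are told in electronic energy, in the gas phase; the geometries come from B3LYP-D3(BJ)/def2-SVP for both levels; the two barriers have one kind of zero: the separated molecules; gaps of 1.0 kcal/mol or less are left uncalled.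

At M06-2X/def2-TZVP one finds a barrier of 15.1 kcal/mol for the cyanomethyl member and of 28.3 kcal/mol for the ethyl member: the two lie 13.2 kcal/mol apart, and the cyanomethyl member has the lower barrier.

For the cyanomethyl member the barrier at ωB97M-V/def2-TZVP is 12.9 kcal/mol, for the ethyl member it is 26.3 kcal/mol; the gap is 13.4 kcal/mol, and the lower barrier is the cyanomethyl member's.

Set against M06-2X/def2-TZVP, ωB97M-V/def2-TZVP moves the cyanomethyl member's barrier by -2.2 kcal/mol and the ethyl member's by -2.0 kcal/mol; the gap between the two, counted as the ethyl member's barrier less the cyanomethyl member's, changes from +13.2 kcal/mol to +13.4 kcal/mol, by 0.2 kcal/mol.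

For the 44 pairs counted in this class, which 38 reactions make up, a barrier's move has a median size of 0.3 kcal/mol, a gap's move one of 0.2 kcal/mol, and eight of ten gaps move by no more than 0.4 kcal/mol; among the 26 pairs with a called gap at M06-2X/def2-TZVP the order is the same at ωB97M-V/def2-TZVP for 23, the other way round for none and too close to call for 3; the count holds this pair too.

Turning to a further pair of the class, carry the gap over from M06-2X/def2-TZVP to ωB97M-V/def2-TZVP unchanged and allow 0.4 kcal/mol, which covers eight cases of ten; a barrier by itself moves by 0.3 kcal/mol in the median, more than a gap (0.2 kcal/mol) but less than twice as far; how true either level is lies outside these numbers.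

Worked on this pair: a move of 0.2 kcal/mol, within the 0.4 kcal/mol that eight of ten keep; the cyanomethyl member has the lower barrier at M06-2X/def2-TZVP and at ωB97M-V/def2-TZVP alike: the order holds.

How often such an estimate holds was counted on some computed cases of the class; for further cases it may hold less often.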